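Student: When `[O-:9][N+:6]#[C:7]Br` adds across the chlorine-bearing double bond of `O=C1C=CC(=O)[C:5](Cl)=[CH:3]1`, how do the two new bonds come into being along the path?

Tutor: Begin with the ring of atoms in which the bonds change. It has five members: C7, N6 and O9 from the bromine-bearing partner, C3 and C5 from the quinone. With labels the reaction is `Br[C:7]#[N+:6][O-:9].O=C1C=CC(=O)[CH:3]=[C:5]1Cl>>O=C1C=CC(=O)[C@@H:3]2[C:7](Br)=[N:6][O:9][C@:5]12Cl`. In the first partner C7 carries the bromine and is drawn with a triple bond to N6, which bears a formal positive charge; O9, at the other end, bears the negative one. In the quinone C3 carries a hydrogen, C5 carries the chlorine, and each of the two has a carbonyl carbon as its other ring neighbour. The product is `O=C1C=CC(=O)[C@@]2(Cl)ON=C(Br)[C@@H]12`.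

Now read off what has to happen. C7-C3 forms and O9-C5 forms, and these two new bonds close the ring. C7-N6 drops to a double bond. C3-C5 drops to a single bond. The other double bond of the quinone and both carbonyl groups are drawn the same on either side of the arrow.

That leaves several questions open. How high is the barrier? Where on the path does the transition state lie? Do the two new bonds change together, or one after the other?

Two conventions come in here, and then we walk the path. On the energies, what follows is electronic energy at B3LYP-D3(BJ)/def2-SVP in the gas phase wherever nothing else is named, with each barrier counted from the complex of the two partners. On the bonds, the bond orders are of Wiberg's kind, in the IAO basis.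

Look at the two gaps that have to close, the one between the carbons and the one between oxygen and carbon. In the calculation, at 25% of the stretch of the path in which the bonds change the electronic energy at B3LYP-D3(BJ)/def2-SVP in the gas phase is 10.9 kcal/mol above the complex of the two partners, with C7-C3 at 2.21 Å (bond order 0.26), O9-C5 at 2.42 Å (0.15).

Where is the top of the path? By the computed path, the transition state lies at 28% of the stretch of the path in which the bonds change. The height there is a barrier in electronic energy above the complex of the two partners at B3LYP-D3(BJ)/def2-SVP in the gas phase that comes to 11.1 kcal/mol. On the same geometries, a second level gives a barrier in electronic energy above the complex of the two partners at ωB97M-V/def2-TZVP//B3LYP-D3(BJ)/def2-SVP in the gas phase that comes to 14.2 kcal/mol.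

Next, go past the top and look at the same two contacts again, and at the energy counted from the complex. There, at 76% of the stretch of the path in which the bonds change the electronic energy at B3LYP-D3(BJ)/def2-SVP in the gas phase is 12.4 kcal/mol below the complex of the two partners, with C7-C3 at 1.58 Å (bond order 0.90), O9-C5 at 1.90 Å (0.60).

What remains is your question about the sequence. A useful mark for each new bond is the place where its change reaches the midpoint. For the carbon-carbon contact, C7-C3 is half changed at 39% of the stretch of the path in which the bonds change. For the contact from oxygen, O9-C5 is half changed at 64% of that stretch. As for the form of the whole event, along the path the bonds change in one stage. Within it, along the path C7-C3 changes before O9-C5.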